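`COC(OC)/[CH:8]=[CH:3]/[CH2:5][CH2:9]/[CH:2]=[CH:1]/C`

The ring in which the bonds change has six atoms: going round it, one meets C1, C2, C9, C5, C3 and C8. Five of those six links already exist in the starting material, `COC(OC)/[CH:8]=[CH:3]/[CH2:5][CH2:9]/[CH:2]=[CH:1]/C`, which is an open chain, so the ring stays open at one place. Read along that chain. C1 carries a methyl group and one hydrogen, and it is double-bonded to C2. C2 carries one hydrogen and is joined to C9. C9 and C5 are two methylene groups in the middle of the chain, joined to each other by a single bond. C5 is joined to C3, and C3 is double-bonded to C8. C8 carries one hydrogen and a dimethyl acetal group, a carbon with two methoxy groups on it. Both double bonds are drawn trans.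

Now the reaction, which is a single step. C1-C8 forms, joining the two substituted ends of the chain. C9-C5 breaks in the same step, and the chain comes apart at its middle. C2-C9 rises to a double bond, and C5-C3 does likewise. C1-C2 drops to a single bond, and C3-C8 does likewise.

The product is `COC(OC)[C@@H:8]([C@H:1](C)[CH:2]=[CH2:9])[CH:3]=[CH2:5]`, again an open chain with two double bonds. C9 and C5 are now the methylene ends of two vinyl groups. The vinyl group made of C2 and C9 sits on C1, and the vinyl group made of C3 and C5 sits on C8. The methyl group remains on C1 and the dimethyl acetal group remains on C8. These two carbons are now neighbours in the middle of the product, and each is drawn as a stereocentre with a defined configuration.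

As drawn, this reaction is a Cope rearrangement; a card of that class is counted over 36 such reactions that we have computed ourselves, each with a path that joins its two ends; all of them are computed here along the path that passes through a chair-shaped saddle point, and start from a 1,6-disubstituted 1,5-diene. The level is ωB97M-V/def2-TZVP//B3LYP-D3(BJ)/def2-SVP in the gas phase, the energies are electronic, and a barrier counts from the minimum at the reactant end of the path. On the card the middle eight tenths of the barriers run from 38.3 kcal/mol to 41.6 kcal/mol, around a median of 39.5 kcal/mol. As an estimate for a member left out, the median of the others has a mean absolute error of 1.0 kcal/mol; for 86% of the members it lies within two kcal/mol. The card's estimate for this reaction, made without it, comes to 39.5 kcal/mol. The barrier from the calculation itself is 39.9 kcal/mol. Among the card's barriers this one lies inside the span that holds eight of ten. The estimate is 0.4 kcal/mol too low; this miss is smaller than the card's mean error, 1.0 kcal/mol. At the saddle point, C1-C8: between 2.11 Å and 2.17 Å in eight of ten of the card's reactions, 2.15 Å by the card's estimate, 2.12 Å in the calculation; C9-C5: between 2.16 Å and 2.28 Å in eight of ten of the card's reactions, 2.23 Å by the card's estimate, 2.16 Å in the calculation. Judged by how far the bond changes have come, the transition state is central.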